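What sits at the reacting atoms in `N#Cc1cccc([C:1]#[CH:2])c1.C[S:8][OH:6]>>C[S@:8]([C:1](c1cccc(C#N)c1)=[CH2:2])=[O:6]`? On the left you have an alkyne: C1 carries a benzene ring, and that ring carries a cyano group meta to the alkyne, while C2, the terminal carbon, carries one hydrogen. Its partner is a small molecule: S8 carries a methyl group and O6, and O6 carries H6. As drawn, from left to right, this step is a syn addition of a sulfenic acid to an alkyne over five centres, giving the vinyl sulfoxide. Which bonds must change? Count two that form and one that breaks. O6-H6 breaks, and H6 goes to the terminal carbon, where C2-H6 forms. C1-S8 is the other new bond, and it joins the sulfur to the ring-bearing carbon. C2-C1, drawn triple on the left, is drawn double on the right. What is new in the product? C1 now bears the sulfur next to the ring, C2 bears two hydrogens, and the sulfur bears a doubly bonded oxygen and has a defined configuration as drawn. Harmonic frequencies, geometries and energies all come from B3LYP-D3(BJ)/def2-SVP, gas phase; both barriers are heights above the separated molecules; throughout this class two molecules meet at the saddle point. To the electronic barrier is added the change in zero-point energy, the energy that a molecule's vibrations keep even at absolute zero. The electronic barrier of this step, 6.2 kcal/mol, becomes 4.5 kcal/mol with zero-point energy: the correction amounts to -1.7 kcal/mol. Counted over 338 of the class's steps, the correction has a median of -1.3 kcal/mol; the middle four fifths reach from -1.6 kcal/mol to -0.7 kcal/mol; the step told here lies under that range. An estimate for a further step of the class: its electronic barrier with 1.3 kcal/mol taken off, give or take 0.6 kcal/mol; at least four counted steps in five bear that out. Here: 6.2 kcal/mol less 1.3 kcal/mol leaves 4.9 kcal/mol, against 4.5 kcal/mol computed: 0.4 kcal/mol apart, inside the margin; the margin is the longer of that range's two sides from the median, so a step beyond the end nearer the median can still lie inside it.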